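`O=[S@:5](Cc1ccccc1)[O:8][CH2:9][C:1](Cl)=[CH2:6]`

A ring of five atoms, S5, O8, C9, C1 and C6, carries every change in `O=[S@:5](Cc1ccccc1)[O:8][CH2:9][C:1](Cl)=[CH2:6]>>O=[S:5](Cc1ccccc1)([CH2:6][C:1](Cl)=[CH2:9])=[O:8]`. Reading round the reactant, S5 is bonded to O8, O8 to C9, C9 to C1, and C1 is doubly bonded to the methylene end C6. The new bond C6-S5 closes the ring, and C9-O8 breaks. C1-C9 rises to a double bond, C6-C1 drops to a single bond, and O8-S5 rises to a double bond. The chlorine stays on C1 and the benzyl group stays on S5. S5 starts with one doubly bonded oxygen and ends with two, while C6 and C9 exchange roles: C9 starts as the carbon bound to oxygen and ends as the methylene end of the alkene. The step drawn here, read from left to right, is a [2,3] rearrangement of an allyl sulfinate to an allyl sulfone.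

How high is the saddle point of this step? From which starting point is that height counted? What do other levels give on the same geometries? Some conventions come first: unless something else is named, an energy here is an electronic energy at ωB97M-V/def2-TZVP on geometries from B3LYP-D3(BJ)/def2-SVP in the gas phase and a barrier is counted from the reactant at its lowest located minimum. The calculation then gives a 36.3 kcal/mol barrier in electronic energy above the reactant at its lowest located minimum at ωB97M-V/def2-TZVP//B3LYP-D3(BJ)/def2-SVP in the gas phase.

Two minima enter the count. One is the reactant at its lowest located minimum, the zero of the figure just given. The other is the minimum that the path itself reaches at its reactant end, a starting point of its own. That second count yields a 36.4 kcal/mol barrier in electronic energy above the minimum at the reactant end of the path at ωB97M-V/def2-TZVP//B3LYP-D3(BJ)/def2-SVP in the gas phase.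

The saddle point can also be held fixed while the method of the energy changes. In that comparison, with the saddle point and the minima on both sides kept as optimised at B3LYP-D3(BJ)/def2-SVP, the barrier in electronic energy above the reactant at its lowest located minimum in the gas phase comes to 36.4 kcal/mol at B3LYP-D3(BJ)/def2-SVP, 42.0 kcal/mol at M06-2X/6-311+G(d,p), 37.7 kcal/mol at PBE0-D3(BJ)/def2-SVP, 42.9 kcal/mol at ωB97X-D/def2-SVP and 36.3 kcal/mol at ωB97M-V/def2-TZVP. Each entry can be read as a shift against the method of the geometries. From B3LYP-D3(BJ)/def2-SVP to PBE0-D3(BJ)/def2-SVP//B3LYP-D3(BJ)/def2-SVP the barrier, counted from the reactant at its lowest located minimum, rises by 1.3 kcal/mol; both barriers are in electronic energy in the gas phase. In the same way, from B3LYP-D3(BJ)/def2-SVP to M06-2X/6-311+G(d,p)//B3LYP-D3(BJ)/def2-SVP the barrier, counted from the reactant at its lowest located minimum, rises by 5.6 kcal/mol; both barriers are in electronic energy in the gas phase. Likewise, from B3LYP-D3(BJ)/def2-SVP to ωB97X-D/def2-SVP//B3LYP-D3(BJ)/def2-SVP the barrier, counted from the reactant at its lowest located minimum, rises by 6.5 kcal/mol; both barriers are in electronic energy in the gas phase.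

What remains is where the step leads, the sulfone `C=C(Cl)CS(=O)(=O)Cc1ccccc1`. The step has a 4.1 kcal/mol reaction energy in electronic energy between the minima at the two ends of the path at B3LYP-D3(BJ)/def2-SVP in the gas phase. The step shows a -8.9 kcal/mol reaction energy in electronic energy between the minima at the two ends of the path at ωB97M-V/def2-TZVP//B3LYP-D3(BJ)/def2-SVP in the gas phase.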